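Let us put the molecule on the board and read it as drawn: `N[C:4](=[O:9])[CH2:1][CH2:6][CH3:8]`. The carbonyl carbon C4 carries an amino group and the oxygen O9. On its other side sits the methylene C1, then the methylene C6, then the terminal carbon C8, and H8 is one of the hydrogens on C8. The chain has no other substituent; every reacting carbon apart from C4 carries only hydrogens.

Now the products: `N[C:4]([OH:9])=[CH2:1]` and `[CH2:8]=[CH2:6]`. We compare the two sides bond by bond. O9-H8 forms. C8-H8 breaks. C1-C6 breaks, so the chain is cut into two fragments. In the drawing C6-C8 rises to a double bond and becomes the ethene fragment. C1-C4 rises to a double bond, and C4-O9 drops to a single bond, which leaves an enol that still holds the amino group on C4. We count the atoms involved: O9, C4, C1, C6, C8, H8. That makes six, and in the transition state the reacting atoms form a ring of six atoms.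

What is open? Where on the path does the transition state lie? Do the six changes happen in a single sweep or in separate phases? How does the hydrogen stand between C8 and O9 at the top? And how high is the top?

We need two conventions. For anything on how far a bond has come, the bond orders are of Wiberg's kind, in the IAO basis. For energies, what follows is electronic energy at B3LYP-D3(BJ)/def2-SVP in the gas phase wherever nothing else is named, with each barrier counted from the minimum at the reactant end of the path.

We walk from the reactant end. The things to watch in the molecule are the distance from O9 to H8, the bond that still holds H8 on C8, and the central bond of the chain. The calculation gives a point where all three can be read off: at 26% of the stretch of the path in which the bonds change the electronic energy at B3LYP-D3(BJ)/def2-SVP in the gas phase is 38.8 kcal/mol above the minimum at the reactant end of the path, with O9-H8 at 1.63 Å (bond order 0.09), C8-H8 at 1.10 Å (0.84), C1-C6 at 2.00 Å (0.83).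

As for the manner of the change, along the path the bonds change in one stage.

Next we look for the top of the path. According to the calculation, the transition state comes at 54% of the stretch of the path in which the bonds change, and judged by how far the bond changes have come, the transition state is late. For the hydrogen in flight, the calculation says that at the transition state, C8-H8 and O9-H8 are about equally far along.

How high is that point? The path itself shows a barrier in electronic energy above the minimum at the reactant end of the path at B3LYP-D3(BJ)/def2-SVP in the gas phase that comes to 64.7 kcal/mol. On the same geometry, the second method yields a barrier in electronic energy above the minimum at the reactant end of the path at ωB97M-V/def2-TZVP//B3LYP-D3(BJ)/def2-SVP in the gas phase that comes to 69.0 kcal/mol.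

Beyond the top we look at the same three contacts again, now asking where H8 sits relative to O9 and C8, and what remains between C1 and C6 as the two fragments part. Close to the product end the calculation shows this: at 98% of the stretch of the path in which the bonds change the electronic energy at B3LYP-D3(BJ)/def2-SVP in the gas phase is 55.4 kcal/mol above the minimum at the reactant end of the path, with O9-H8 at 0.99 Å (bond order 0.78), C8-H8 at 1.97 Å (0.06), C1-C6 at 2.67 Å (0.07).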